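Let's begin with the drawing, because it holds a good deal: `COC(=O)[N-:9]/[N+:5](C)=[N:2]/C.C[C:1]#[C:3]Br>>COC(=O)[N:9]1[N:5](C)[N:2](C)[C:1](C)=[C:3]1Br`. Look at the three nitrogens on the left. N9 carries the ester group and a formal negative charge, N5 in the middle carries a methyl group and a formal positive charge, and N2 at the other end carries a methyl group. Now the alkyne: C1 bears a methyl group and C3 bears a bromine. The step drawn here, read from left to right, is a 1,3-dipolar cycloaddition of an azimine to an alkyne. Which bonds have to change? Two bonds form, N2-C1 and N9-C3. N2-N5 drops to a single bond, and C1-C3 ends up as the ring double bond. The product holds a ring of five atoms, three nitrogens and two carbons.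

Suppose you had only this drawing: how high would you put the barrier? The forecaster reasoned that the dipole should be fairly reactive because the charge on N9 would be only partly spread into the ester group. The methyl on C1 and the bromine on C3 should shield both ends of the alkyne, and the methyl should also slow attack by a nucleophilic dipole. Bending the linear alkyne toward the ring should cost energy too. The forecaster judged these points against each other and settled on one figure for the barrier. For the reaction energy, the forecaster reasoned that trading two pi bonds for two new nitrogen-carbon single bonds should pay strongly. It expected the two weak nitrogen-nitrogen single bonds of the product to take some of that back. The forecaster concluded with one figure for that energy as well.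

So what does the calculation say? The level is ωB97M-V/def2-TZVP//B3LYP-D3(BJ)/def2-SVP in the gas phase and the energies are given in electronic energy, unless something else is named; a barrier is counted from the separated molecules. The saddle point stands at a barrier in electronic energy above the separated molecules at ωB97M-V/def2-TZVP//B3LYP-D3(BJ)/def2-SVP in the gas phase that comes to 13.4 kcal/mol. The blind forecast of 20.0 kcal/mol for the barrier in electronic energy above the separated molecules at ωB97M-V/def2-TZVP//B3LYP-D3(BJ)/def2-SVP in the gas phase lies 6.6 kcal/mol over the calculated value.

Is that the only number you can call the barrier? Go through the kinds of energy one at a time. Zero-point energy is the vibrational energy that a molecule keeps even at absolute zero. Include it and you have a barrier in electronic energy with zero-point energy above the separated molecules at ωB97M-V/def2-TZVP//B3LYP-D3(BJ)/def2-SVP in the gas phase that comes to 14.4 kcal/mol. Enthalpy comes next, with a barrier in enthalpy above the separated molecules at ωB97M-V/def2-TZVP//B3LYP-D3(BJ)/def2-SVP in the gas phase that comes to 13.9 kcal/mol. Free energy brings a barrier in free energy (harmonic, 1 atm) above the separated molecules at ωB97M-V/def2-TZVP//B3LYP-D3(BJ)/def2-SVP in the gas phase that comes to 27.0 kcal/mol. The treatment of the low modes is the next choice, and it brings a barrier in free energy (low modes after Grimme, 1 atm) above the separated molecules at ωB97M-V/def2-TZVP//B3LYP-D3(BJ)/def2-SVP in the gas phase that comes to 27.4 kcal/mol. What about the standard state? Switch it and you have a barrier in free energy (harmonic, 1 M) above the separated molecules at ωB97M-V/def2-TZVP//B3LYP-D3(BJ)/def2-SVP in the gas phase that comes to 25.1 kcal/mol. Make both choices at once and you reach a barrier in free energy (low modes after Grimme, 1 M) above the separated molecules at ωB97M-V/def2-TZVP//B3LYP-D3(BJ)/def2-SVP in the gas phase that comes to 25.6 kcal/mol.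

And where does the step lead? The path ends with a -50.7 kcal/mol reaction energy in electronic energy between the minima at the two ends of the path at ωB97M-V/def2-TZVP//B3LYP-D3(BJ)/def2-SVP in the gas phase. It also carries a -49.3 kcal/mol reaction energy in electronic energy between the minima at the two ends of the path at B3LYP-D3(BJ)/def2-SVP in the gas phase. You also get a -64.5 kcal/mol reaction energy in electronic energy between the separate, relaxed molecules of the two sides at ωB97M-V/def2-TZVP//B3LYP-D3(BJ)/def2-SVP in the gas phase. The blind forecast of -36.0 kcal/mol for the reaction energy in electronic energy between the separate, relaxed molecules of the two sides at ωB97M-V/def2-TZVP//B3LYP-D3(BJ)/def2-SVP in the gas phase lies 28.5 kcal/mol over the calculated value.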